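Read the groups on the reacting atoms straight off the drawing: `COC(=O)C[S:9]C.C1CC1[C:7](=[O:2])[O:1][OH:3]>>COC(=O)C[S@:9](C)=[O:3].C1CC1[C:7]([OH:2])=[O:1]`. What does S9 carry in the first molecule? A methyl group on one side and a methylene group on the other, and that methylene group bears a methyl ester. S9 has no bond to oxygen in this molecule. In the second molecule, C7 carries a doubly bonded O2, a singly bonded O1 and a ring carbon. The ring in that molecule is made of carbon alone and has three members. O1 is joined to O3, and O3 bears H3, so the oxygen-oxygen link stands between C7 and the hydrogen. As drawn, from left to right, this step is an oxidation of a sulfide or thiophene at sulfur by a peracid.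

Which bonds change? Two bonds form, S9-O3 and H3-O2. Two bonds break, O3-O1 and O3-H3. O3 therefore leaves the second molecule and ends up on S9, while H3 passes from O3 to O2. And what of the carbon-oxygen bonds at C7? C7-O2 drops to a single bond, and O1-C7 rises to a double bond. What is new in the products? S9 now bears O3, drawn doubly bonded, beside its methyl and methylene groups, and the drawing gives S9 a defined configuration. C7 now bears a doubly bonded O1 and an O2 that carries H3, a carboxylic acid group on the ring. The methyl ester and the ring stand in the products as they stood in the reactants.

Geometries from B3LYP-D3(BJ)/def2-SVP; on them electronic energies in the gas phase, barriers from the separated molecules. From M06-2X/def2-TZVP to ωB97M-V/def2-TZVP this step's barrier goes from 17.9 kcal/mol to 14.6 kcal/mol: by -3.3 kcal/mol. The 68 steps of its class computed alike show -3.1 kcal/mol in the median for that change, eight of ten between -3.6 kcal/mol and -2.9 kcal/mol: this step lies inside that span. A next step of this class computed alike: its barrier at M06-2X/def2-TZVP plus the class's median, give or take 0.5 kcal/mol, is what to expect at ωB97M-V/def2-TZVP: it held in eight of ten or more of these steps. This step's own sum, 14.8 kcal/mol, misses its barrier at ωB97M-V/def2-TZVP by 0.2 kcal/mol: within the allowance; with nothing added the two barriers lie 3.3 kcal/mol apart; this step is one of the 68 steps counted.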